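The ring in which the bonds change has five atoms at the saddle point, and the drawn step has to say which five: `C[C:1](C)([C:4]#[CH:3])[O:8][S@@:2](=O)c1ccc([N+](=O)[O-])cc1>>C[C:1](C)=[C:4]=[CH:3][S@:2](=O)(c1ccc([N+](=O)[O-])cc1)=[O:8]`. Take the two sides atom by atom. On the left, C1 carries two methyl groups, the alkyne carbon C4 and the oxygen O8, and O8 is tied to the sulfur S2, which also holds the nitrophenyl ring and a second oxygen. C3 stands at the end of the alkyne. On the right, S2 is bonded to C3, and C1, C4 and C3 form a chain of two double bonds. The five atoms are therefore C1, O8, S2, C3 and C4. What has to change? C3-S2 forms and C1-O8 breaks. C4-C1 rises to a double bond, O8-S2 rises to a double bond, and C3-C4 drops from a triple to a double bond.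

The step drawn here, read from left to right, is a [2,3] rearrangement of a propargyl sulfinate to an allenyl sulfone.

The drawing gives no price for any of this. How high is the saddle point, how far does that number differ from level to level, and what becomes of the reaction energy? The saddle point and the minima on both sides were optimised at B3LYP-D3(BJ)/def2-SVP, and every other level here is a single point on those geometries. Barriers are counted from the reactant at its lowest located minimum; unless something else is named they are given in electronic energy, in the gas phase, at B3LYP-D3(BJ)/def2-SVP. The calculation gives a 29.7 kcal/mol barrier above the reactant at its lowest located minimum, in electronic energy at B3LYP-D3(BJ)/def2-SVP in the gas phase. The step as a whole comes to a reaction energy of -1.5 kcal/mol between the reactant and the product, each at its lowest located minimum, in electronic energy at B3LYP-D3(BJ)/def2-SVP in the gas phase.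

What does a second level make of the same saddle point? M06-2X/def2-TZVP supplies the next single point. Its result is a 32.1 kcal/mol barrier above the reactant at its lowest located minimum, in electronic energy at M06-2X/def2-TZVP//B3LYP-D3(BJ)/def2-SVP in the gas phase. From B3LYP-D3(BJ)/def2-SVP to M06-2X/def2-TZVP//B3LYP-D3(BJ)/def2-SVP the barrier, counted from the reactant at its lowest located minimum, rises by 2.4 kcal/mol; both barriers are in electronic energy in the gas phase. And the two ends of the step? The same single points yield a reaction energy of -10.8 kcal/mol between the reactant and the product, each at its lowest located minimum, in electronic energy at M06-2X/def2-TZVP//B3LYP-D3(BJ)/def2-SVP in the gas phase.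

One more check remains: what does ωB97X-D/def2-TZVP make of it? This single point yields a 29.1 kcal/mol barrier above the reactant at its lowest located minimum, in electronic energy at ωB97X-D/def2-TZVP//B3LYP-D3(BJ)/def2-SVP in the gas phase. From B3LYP-D3(BJ)/def2-SVP to ωB97X-D/def2-TZVP//B3LYP-D3(BJ)/def2-SVP the barrier, counted from the reactant at its lowest located minimum, moves by 0.6 kcal/mol, which counts as about the same; both barriers are in electronic energy in the gas phase. The last question is the reaction energy once more, and here the calculation has a reaction energy of -17.5 kcal/mol between the reactant and the product, each at its lowest located minimum, in electronic energy at ωB97X-D/def2-TZVP//B3LYP-D3(BJ)/def2-SVP in the gas phase.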